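The para-substituted benzene ring, with its lactam fused to an isothiazole and the fluorophenyl group on that isothiazole, comes through this step unchanged. The stereocentre on the lactam ring stays as it is, the lactam nitrogen keeps its hydrogen, and the sulfur and nitrogen of the isothiazole stay off the metal. Here is the step, from the alkyl nickel complex to the alkene hydride complex: `[Ni:2](<-[C:5]1N(c2c(C)cc(cc2C)C)CCN1c1c(C)cc(C)cc1C)([Cl:6])[CH2:4][CH2:3]c1ccc(cc1)[C@@H]1CC(=O)Nc2c(nsc12)-c1cc(ccc1)F>>[NiH:2]<-1(<-[CH:3](=[CH2:4]1)c1ccc(cc1)[C@@H]1CC(Nc2c1snc2-c1cccc(F)c1)=O)([Cl:6])<-[C:5]1N(CCN1c1c(C)cc(cc1C)C)c1c(C)cc(C)cc1C`. The change drawn is a beta-hydride elimination at nickel. On the left, nickel holds an alkyl chain through C4, and C3 carries the benzene ring. The ligands of Ni2 at the start include a dimesityl imidazolidinylidene carbene and chloride. The source of both energies and geometries is a neural network potential, OrbMol v2. By the drawing, Ni2-H3 forms, and C3-H3 breaks; C3 joins Ni2 as part of the bound alkene. Though it is not drawn, at the start H3 and C3 are already held by Ni2, an agostic contact.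

The drawing leaves some questions for us. How far has H3 gone over to nickel by the saddle point? Has the C4-C3 link begun to look like an alkene there? Do the carbene and the chloride stay put while this happens? And what does the step cost in each direction?

Take the hydrogen first. C3-H3 is 1.23 Å at the start. Ni2-C3 is 2.11 Å at the start. At the transition state Ni2-H3 stands at 1.45 Å; it is 1.60 Å at the start and 1.44 Å at the end. No length is given for C3-H3 in the transition state, where the method is less certain. Next comes the chain that becomes the alkene. At the start C4-C3 is 1.47 Å, at the saddle point 1.39 Å, at the end 1.36 Å. Ni2-C4 is 1.89 Å at the start and 2.00 Å at the transition state. Then come the ligands that stay on the metal. At the saddle point Ni2-C5 is 1.90 Å; it is 1.95 Å at the start and 1.86 Å at the end. Ni2-Cl6 comes to 2.23 Å in the transition state, against 2.18 Å at the start and 2.26 Å at the end. The angle C5-Ni2-H3 reads 85° at the saddle, against 89° at the start and 76° at the end. On Ni2, C4 lies opposite C5 at the start and the former H3 opposite Cl6 at the end, and no rearranged form was examined.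

Now for the cost. OrbMol v2 approximates ωB97M-V/def2-TZVPD; a small network trained at this level on like steps corrected the electronic energies. The complex was taken as a singlet throughout. Numbers mean gas-phase electronic energy, measured from the starting form. The step has a 3.4 kcal/mol barrier. The barrier comes from a single initial conformer. The second minimum sits 2.0 kcal/mol above the first. Electronic energies hold no zero-point energy, and a hydrogen moves in this step. With zero-point energy the reverse barrier lies under one kcal/mol. In one direction, forward or back, the barrier lies near the error of the method. The other steps of the cycle were left out.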